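I start with what is drawn. In `C#[C:8][CH2:6][OH:1]` the carbon C6 is a methylene group. It carries the hydroxyl oxygen O1 on one side and the alkyne carbon C8 on the other. O1 holds the hydrogen H1. C8 is joined by a triple bond to a terminal carbon. The other molecule is `C=[C:3]=[O:5]`. Its central carbon C3 has a double bond to a methylene end and a double bond to O5.

Now the products, `[O:1]=[CH2:6]` and `C#[C:8][C:3](=C)[OH:5]`. I compare the two sides bond by bond. C8-C3 forms. H1-O5 forms. C6-C8 breaks. O1-H1 breaks. C6-O1 rises to a double bond. C3-O5 drops to a single bond. The alkynyl group moves from C6 to C3, and H1 moves from O1 to O5.

I count the reacting atoms: O1, C6, C8, C3, O5, H1. At the saddle point they form a ring of six atoms. The saddle point and the minima on both sides were optimised at B3LYP-D3(BJ)/def2-SVP. Every other level is a single point on those geometries.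

What is open? How high is the climb at the geometry's own level? What does each of the other levels give for the same climb? How many kcal/mol lie between them? And where do the products end up against the reactants?

I fix the convention before any number: energies are given in electronic energy at B3LYP-D3(BJ)/def2-SVP in the gas phase, unless something else is named, and a barrier is counted from the separated molecules.

Barriers come now. The calculation gives this result: with the saddle point and the minima on both sides kept as optimised at B3LYP-D3(BJ)/def2-SVP, the barrier in electronic energy above the separated molecules in the gas phase comes to 35.7 kcal/mol at B3LYP/def2-SVP, 42.7 kcal/mol at M06-2X/def2-TZVP, 43.2 kcal/mol at ωB97M-V/def2-TZVP and 30.8 kcal/mol at B3LYP-D3(BJ)/def2-SVP.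

Next I turn to the two sides of the reaction. At the geometry's own level the calculation gives a reaction energy of 1.4 kcal/mol in electronic energy between the separate, relaxed molecules of the two sides at B3LYP-D3(BJ)/def2-SVP in the gas phase. Leaving out the dispersion term, it gives a reaction energy of 2.2 kcal/mol in electronic energy between the separate, relaxed molecules of the two sides at B3LYP/def2-SVP//B3LYP-D3(BJ)/def2-SVP in the gas phase. The next functional gives a reaction energy of 4.5 kcal/mol in electronic energy between the separate, relaxed molecules of the two sides at M06-2X/def2-TZVP//B3LYP-D3(BJ)/def2-SVP in the gas phase. The remaining one gives a reaction energy of 4.2 kcal/mol in electronic energy between the separate, relaxed molecules of the two sides at ωB97M-V/def2-TZVP//B3LYP-D3(BJ)/def2-SVP in the gas phase.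

Now the shifts of the barrier, in the same order of levels. By the calculation, going from B3LYP-D3(BJ)/def2-SVP to B3LYP/def2-SVP//B3LYP-D3(BJ)/def2-SVP, in electronic energy in the gas phase, raises the barrier, counted from the separated molecules, by 4.8 kcal/mol. For the next functional, going from B3LYP-D3(BJ)/def2-SVP to M06-2X/def2-TZVP//B3LYP-D3(BJ)/def2-SVP, in electronic energy in the gas phase, raises the barrier, counted from the separated molecules, by 11.8 kcal/mol. For the remaining one, going from B3LYP-D3(BJ)/def2-SVP to ωB97M-V/def2-TZVP//B3LYP-D3(BJ)/def2-SVP, in electronic energy in the gas phase, raises the barrier, counted from the separated molecules, by 12.4 kcal/mol.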